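`C[Si](C)(C)O[C:5](=[CH2:8])[CH2:2][Se@:3](C)=[O:9]`

A trimethylsilyloxy group on C5 and a methyl group on Se3 flank the reacting atoms of `C[Si](C)(C)O[C:5](=[CH2:8])[CH2:2][Se@:3](C)=[O:9]>>C[Si](C)(C)O[C:5]([CH2:8][O:9][Se:3]C)=[CH2:2]`. The step drawn here, read from left to right, is a [2,3]-sigmatropic rearrangement of an allylic sulfoxide or selenoxide (the Mislow-Evans type). The reactant is built on a chain of three carbons with C5 in the middle. C5 carries the oxygen of the silyloxy group, and that oxygen is linked to a silicon with three methyl groups; this group stands outside the list of changing bonds. C8 is a terminal methylene, joined to C5 by a carbon-carbon double bond. C2 is a methylene as well, joined to C5 by a single bond and also to Se3. Se3 carries three substituents: C2, a methyl group and O9, the oxygen drawn doubly bonded to it. Se3 is drawn as a stereocentre. O9 bears nothing else, and C8 and O9 are unbonded in the reactant, with C5, C2 and Se3 lying on the path between them. The bond C8-O9 forms and C2-Se3 breaks. C5-C2 rises to a double bond, C8-C5 drops to a single bond, and Se3-O9 drops to a single bond. At the saddle point the reacting atoms C2, Se3, O9, C8 and C5 form a ring of five atoms. New in the product is the oxygen bridge: C8 now bears O9, and O9 links C8 to Se3. C2 is now the terminal methylene of the double bond to C5, which keeps its silyloxy group. Se3 now bears O9 and its methyl group, and the product as drawn has no stereocentre there. On geometries from B3LYP-D3(BJ)/def2-SVP throughout: electronic energies in the gas phase, with barriers from the reactant at its lowest located minimum. This step's barrier is 14.6 kcal/mol at B3LYP-D3(BJ)/def2-SVP and 23.0 kcal/mol at ωB97M-V/def2-TZVP: it moves by +8.4 kcal/mol. The 63 steps of its class computed alike show +12.1 kcal/mol in the median for that change, eight of ten between +7.2 kcal/mol and +13.2 kcal/mol: this step lies inside that span. The barrier at B3LYP-D3(BJ)/def2-SVP with the class's median added came within 4.9 kcal/mol of the barrier at ωB97M-V/def2-TZVP in eight of ten or more of these steps: allow for as much on a next step of the class. For this step the sum is 26.7 kcal/mol and the barrier at ωB97M-V/def2-TZVP 23.0 kcal/mol: 3.7 kcal/mol apart, within the allowance; with nothing added the two barriers lie 8.4 kcal/mol apart; this step is one of the 63 steps counted.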